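Read off the drawn reaction `c1(c[nH]c2ccc(Cl)cc21)[C@@H]1C[C@H](CC1)[N:1](C)C.C[CH2:3][Br:9]>>[nH]1c2ccc(cc2c(c1)[C@H]1CC[C@H]([N+:1](C)([CH2:3]C)C)C1)Cl.[Br-:9]`, N1 bears two methyl groups and a ring carbon, and C3 bears a methyl group and Br9. That ring is a cyclopentane, and a second ring carbon carries a chloroindole unit, whose ring nitrogen bears a hydrogen and takes no part in the bonds that change. One bond forms, N1-C3, and one bond breaks, C3-Br9; in the product N1 has a positive formal charge and Br9 stands alone with a negative one. The drawing shows an SN2 attack on an alkyl halide by a tertiary amine. How high is the barrier at this saddle point? Does that saddle point carry one number or several, and what separates them?

Throughout, the scale is gas-phase electronic energy, from the separate molecules, where nothing else is named. OrbMol v2 (a neural network potential) gave energies and coordinates. The calculation assigns the step a barrier that comes to 23.0 kcal/mol above the separated molecules, in electronic energy. Free energy is the next kind to place. The treatment of low modes after Grimme gives each vibration an entropy between that of a harmonic oscillator and that of a free rotor, closer to the rotor the softer the vibration, while zero-point energy and enthalpy stay harmonic. Free energy (Grimme's treatment of low modes, 1 atm and 298 K) in place of electronic energy raises the barrier from the isolated molecules by 14.1 kcal/mol. On that footing this step has a barrier that comes to 37.1 kcal/mol above the separate molecules, in free energy. One initial conformer stands behind the barrier.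

From where is the barrier counted when the substrate and the bromoethane are two partners? A second zero is available to them, and it carries a barrier that comes to 27.1 kcal/mol above the partners' complex, in electronic energy. From the partners' complex the electronic barrier is 4.1 kcal/mol higher than from the isolated molecules. For the other kind of energy, the same zero carries a barrier that comes to 29.5 kcal/mol above the two partners' complex, in free energy. The potential was trained to match ωB97M-V/def2-TZVPD.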